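Let us begin with what stays the same in both reactions. A sulfur bearing a methyl group is bound to an oxygen, that oxygen sits on a carbon with two methyl groups, and this carbon is attached to a carbon-carbon triple bond. Here is one of the pair, with its reacting atoms labelled: `C[S:8][O:7][C:5](C)(C)[C:3]#[C:2]C1OCCO1>>C[S@@:8](=[O:7])[C:2](C1OCCO1)=[C:3]=[C:5](C)C`. The other partner carries the same chain: `C[S:8][O:7][C:5](C)(C)[C:3]#[C:2]c1c(F)c(F)c(F)c(F)c1F`. In both reactions C2-S8 forms and C5-O7 breaks. As drawn, O7 stays on S8 and ends doubly bound to it, while C3 ends doubly bound to both C2 and C5. Going round C2, C3, C5, O7 and S8, the reacting atoms form a ring of five atoms at the transition state in both reactions.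

Now the one change. The group on C2 is 1,3-dioxolan-2-yl in one member and pentafluorophenyl in the other. We are therefore changing a group directly on an atom that gains a bond, while C5, the atom that loses one, lies two bonds away from C2.

That leaves us with some open questions. What does this change do to the barrier? How far has each bond come at the transition state in each member? What charge sits on C2? And where does each step end?

For everything that comes, energies are given in electronic energy at ωB97M-V/def2-TZVP//B3LYP-D3(BJ)/def2-SVP in the gas phase and a barrier is counted from the minimum at the reactant end of the path, unless something else is named. Setting the pair side by side, from the pentafluorophenyl member to the 1,3-dioxolan-2-yl member the barrier in electronic energy above the minimum at the reactant end of the path at ωB97M-V/def2-TZVP//B3LYP-D3(BJ)/def2-SVP in the gas phase goes down by 3.4 kcal/mol, from 23.1 kcal/mol to 19.7 kcal/mol.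

Let us look at each member's transition state in turn. By bond order is meant the Wiberg bond order in the IAO basis, by charge the IAO charge, at B3LYP-D3(BJ)/def2-SVP. The group stands on C2. The bond to ask about is C2-S8, and then C5-O7, beyond C3. How far has each of them come in the two members, and what charges do we find on C5, O7 and S8? The two members are about the same in the share of its change in bond order that C2-S8 has made, the share of its change in bond order that C5-O7 has made, the charge on C5, the charge on O7 and the charge on S8, all at the transition state.

Where along the path does each transition state stand? The transition state is central in both members.

The atom bearing the group needs its own look. On C2 the calculation has -0.11 e on C2 at the transition state of the 1,3-dioxolan-2-yl member, and beside it -0.09 e on C2 at the transition state of the pentafluorophenyl member.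

Now we come to the far end of the path. The reaction energy in electronic energy between the minima at the two ends of the path at ωB97M-V/def2-TZVP//B3LYP-D3(BJ)/def2-SVP in the gas phase for the pentafluorophenyl member, 0.5 kcal/mol, is higher than that for the 1,3-dioxolan-2-yl member, -3.4 kcal/mol.

One more pair of barriers remains to be set side by side. For one member we have a barrier for the pentafluorophenyl member of 19.7 kcal/mol in electronic energy above the minimum at the reactant end of the path at B3LYP-D3(BJ)/def2-SVP in the gas phase. Beside it stands a barrier for the 1,3-dioxolan-2-yl member of 17.7 kcal/mol in electronic energy above the minimum at the reactant end of the path at B3LYP-D3(BJ)/def2-SVP in the gas phase.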